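`COC(=O)[C:8](F)=[CH2:4].FC(F)(F)[C:3](=[O:9])[O:7][OH:5]`

Three bonds have to be made, C4-O5, C8-O5 and H5-O9, and two have to be broken, O5-H5 and O5-O7, and you can find all five in the reaction as drawn: `COC(=O)[C:8](F)=[CH2:4].FC(F)(F)[C:3](=[O:9])[O:7][OH:5]>>COC(=O)[C@@:8]1(F)[CH2:4][O:5]1.FC(F)(F)[C:3]([OH:9])=[O:7]`.

As drawn, from left to right, this step is an epoxidation of an alkene by a peracid (the Prilezhaev reaction).

What do you have on the left? One molecule is the alkene `[CH2:4]=[C:8](F)C(=O)OC`: its double bond runs from C4, a methylene end with two hydrogens, to C8, which carries a fluorine atom and the methyl ester group. The other is the peracid `[O:9]=[C:3]([O:7][OH:5])C(F)(F)F`, where C3 carries a trifluoromethyl group, a double bond to O9 and a single bond to O7, and the chain runs on from O7 through O5 to H5.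

And on the right? One product is the epoxide `COC(=O)[C@@]1(F)CO1`, the other the carboxylic acid `O=C(O)C(F)(F)F`. The epoxide has a three-membered ring with one oxygen atom in it.

Where does each atom go? O5 passes from O7 to the alkene and bridges C4 and C8, while C4-C8 drops to a single bond. H5 passes from O5 to O9, within the molecule that held it. In the acid, C3-O9 drops to a single bond, O9 is the hydroxyl oxygen, and O7-C3 rises to a double bond.

What does C8 carry in the epoxide? It has four different partners: fluorine, the ester carbon, C4 and O5, and the drawing gives that centre one definite configuration.

By reaction energy is meant the difference between the separate, relaxed molecules of the two sides; the comparison is of electronic energies in the gas phase; only the level of the energy changes: the geometries are those of B3LYP-D3(BJ)/def2-SVP.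

The reaction energy of this step is -56.6 kcal/mol at M06-2X/def2-TZVP, -53.4 kcal/mol at ωB97M-V/def2-TZVP: the reaction energy shifts by +3.2 kcal/mol.

Over 503 counted steps of this class, the shift has a median of +3.1 kcal/mol, eight of ten from +2.5 kcal/mol to +3.8 kcal/mol; this step, one of those counted, lies inside that span.

With a further step of this class in hand, its reaction energy at M06-2X/def2-TZVP plus 3.1 kcal/mol stands for the one at ωB97M-V/def2-TZVP, with a margin of 0.7 kcal/mol, as far as that span reaches from the median; what the margin covers is the shift's spread among the counted steps, not the error of either level.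

Applied to this step, the rule turns -56.6 kcal/mol into -53.5 kcal/mol (plus 3.1 kcal/mol); the calculation at ωB97M-V/def2-TZVP has -53.4 kcal/mol; the difference, 0.1 kcal/mol, is inside the margin.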